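Notes to self on `C=[C:5]=[CH:4][CH:3](C)[C:7](C)(C)[CH3:6]>>C[C:7](C)=[CH2:6].C=[CH:5]/[CH:4]=[CH:3]/C`. Read the groups off the drawing before anything else. The reactant `C=[C:5]=[CH:4][CH:3](C)[C:7](C)(C)[CH3:6]` has an allene: C5 is its middle carbon, bonded to a terminal methylene on one side and to C4 on the other. C4 is bonded to C3, and C3 carries one methyl group. C3 is bonded to C7, which carries three methyl groups; one of these is C6, and H6 is one of its hydrogens. So H6, C6, C7, C3, C4 and C5 make up a chain whose two ends can meet.

What has to change: C5-H6 forms. C6-H6 breaks, and C7-C3 breaks. C7-C6 rises to a double bond, C3-C4 rises to a double bond, and C4-C5 drops to a single bond. The products are `C=C(C)C` and `C=C/C=C/C`. At the transition state the reacting atoms form a ring of six atoms.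

Now the view from the structures alone. The forecaster reasoned that the bond between the quaternary C7 and the methyl-bearing C3 is weak, and it reasoned that this bond would be stretched a long way at the saddle point. It expected the hydrogen transfer to be the less advanced part, with C5-H6 still long. The forecaster thought C7-C3 should therefore be further along than C5-H6. The forecaster argued that the allene should take up a hydrogen readily, since that would turn a cumulated system into a conjugated diene. It expected these two features to bring the barrier below that of an unsubstituted hydrocarbon case.

The RGD1 data set reports no path followed from this saddle point at a DFT level; it assigned the saddle point to this reaction with a trained classifier. The saddle point and the energies are the set's: electronic energies at B3LYP-D3/TZVP in the gas phase, each side as the set optimised it, each molecule on its own. Ours, at B3LYP-D3(BJ)/def2-SVP on the set's geometries, are the bond orders (Wiberg, IAO basis) and the IAO charges.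

How long are the three bonds in the six-membered ring? The optimised saddle point has lengths of 1.39 Å for C5-H6 and 1.33 Å for C6-H6 and 2.26 Å for C7-C3 at the transition state. For the new bond to hydrogen, the forecast of 1.45 Å for C5-H6 came out 0.06 Å too long, which counts as a hit. The forecast of 2.15 Å for C7-C3 came out 0.11 Å too short, which counts as a hit.

How far has each come? On the hydrogen's two bonds: at the transition state, C6-H6 and C5-H6 are about equally far along. In shares, C5-H6 has made 44% of its change in bond order at the transition state, and C7-C3 has made 58% of its change in bond order. Setting carbon-carbon cleavage against hydrogen arrival, the blind forecast that C7-C3 would be further along than C5-H6 at the transition state has the numbers leaning its way: they put C7-C3 ahead, though not by enough on every measure for a firm call. For the ring as a whole, on average the three forming and breaking bonds stand at 50% of their change in bond order at the transition state, and the transition state is central.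

How high is the climb? The calculation gives a barrier above the reactant that comes to 51.2 kcal/mol. Here the blind forecast of 45.0 kcal/mol for the barrier came out 6.2 kcal/mol too low. Comparing the two sides yields a reaction energy that comes to 3.1 kcal/mol. The way back has a reverse barrier above the separate products that comes to 48.1 kcal/mol.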